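Begin with the ring of atoms in which the bonds change, and take it from the reaction as drawn: `C[N-:1][N+:7]#[C:4]c1ccccc1.C[C:6]#[CH:2]>>C[n:1]1[n:7][c:4](-c2ccccc2)[cH:2][c:6]1C`. Which atoms belong to it? From `C[N-:1][N+:7]#[C:4]c1ccccc1` you take the chain N1, N7 and C4, drawn with a negative charge on N1 and a positive charge on N7. From `[CH:2]#[C:6]C` you take C6 and C2, the two carbons of the triple bond. At the saddle point these reacting atoms form a ring of five atoms.

Which bonds must form? You can read that off `C[c:6]1[cH:2][c:4](-c2ccccc2)[n:7][n:1]1C`: C4-C2 and N1-C6 are the two new bonds. And the groups? The phenyl group stays on C4, a methyl group stands on N1, the other on C6, and C2 keeps its hydrogen. The step drawn here, read from left to right, is a 1,3-dipolar cycloaddition of a nitrile imine to an alkyne.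

The saddle point and the minima on both sides were optimised at B3LYP-D3(BJ)/def2-SVP, in the gas phase. Each other level you meet here is a single point on those geometries. What do you want to know now? How high is the barrier at each level, and how far does the number differ from level to level?

The setting, unless another is named: electronic energy, B3LYP-D3(BJ)/def2-SVP, the gas phase, with a barrier measured from the complex of the two partners. The calculation gives a barrier of 11.7 kcal/mol above the complex of the two partners, in electronic energy at B3LYP-D3(BJ)/def2-SVP in the gas phase. Keep the basis set and take away the dispersion term, and you have a barrier of 13.7 kcal/mol above the complex of the two partners, in electronic energy at B3LYP/def2-SVP//B3LYP-D3(BJ)/def2-SVP in the gas phase. The next level yields a barrier of 12.3 kcal/mol above the complex of the two partners, in electronic energy at B3LYP-D3(BJ)/def2-TZVP//B3LYP-D3(BJ)/def2-SVP in the gas phase. After it comes a barrier of 13.7 kcal/mol above the complex of the two partners, in electronic energy at M06-2X/def2-TZVP//B3LYP-D3(BJ)/def2-SVP in the gas phase. Then you read a barrier of 11.5 kcal/mol above the complex of the two partners, in electronic energy at PBE0-D3(BJ)/def2-TZVP//B3LYP-D3(BJ)/def2-SVP in the gas phase. The series ends with a barrier of 13.5 kcal/mol above the complex of the two partners, in electronic energy at ωB97M-V/def2-TZVP//B3LYP-D3(BJ)/def2-SVP in the gas phase.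

Now the reaction energies, in the same order. The geometry's own level has a -104.9 kcal/mol reaction energy between the minima at the two ends of the path, in electronic energy at B3LYP-D3(BJ)/def2-SVP in the gas phase. Next stands a -102.3 kcal/mol reaction energy between the minima at the two ends of the path, in electronic energy at B3LYP/def2-SVP//B3LYP-D3(BJ)/def2-SVP in the gas phase. Then you find a -98.2 kcal/mol reaction energy between the minima at the two ends of the path, in electronic energy at B3LYP-D3(BJ)/def2-TZVP//B3LYP-D3(BJ)/def2-SVP in the gas phase. After it comes a -106.0 kcal/mol reaction energy between the minima at the two ends of the path, in electronic energy at M06-2X/def2-TZVP//B3LYP-D3(BJ)/def2-SVP in the gas phase. The next level yields a -110.5 kcal/mol reaction energy between the minima at the two ends of the path, in electronic energy at PBE0-D3(BJ)/def2-TZVP//B3LYP-D3(BJ)/def2-SVP in the gas phase. The series ends with a -108.9 kcal/mol reaction energy between the minima at the two ends of the path, in electronic energy at ωB97M-V/def2-TZVP//B3LYP-D3(BJ)/def2-SVP in the gas phase.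

What separates each barrier from the one at the geometry's own level? Go through the levels once again. Begin with the level that keeps the basis set: in electronic energy in the gas phase, the change from B3LYP-D3(BJ)/def2-SVP to B3LYP/def2-SVP//B3LYP-D3(BJ)/def2-SVP raises the barrier, counted from the complex of the two partners, by 2.0 kcal/mol. Then the next one: in electronic energy in the gas phase, the change from B3LYP-D3(BJ)/def2-SVP to B3LYP-D3(BJ)/def2-TZVP//B3LYP-D3(BJ)/def2-SVP moves the barrier, counted from the complex of the two partners, by 0.6 kcal/mol: the two values count as about the same. Take the one after it: in electronic energy in the gas phase, the change from B3LYP-D3(BJ)/def2-SVP to M06-2X/def2-TZVP//B3LYP-D3(BJ)/def2-SVP raises the barrier, counted from the complex of the two partners, by 2.0 kcal/mol. Now the next: in electronic energy in the gas phase, the change from B3LYP-D3(BJ)/def2-SVP to PBE0-D3(BJ)/def2-TZVP//B3LYP-D3(BJ)/def2-SVP moves the barrier, counted from the complex of the two partners, by 0.2 kcal/mol: the two values count as about the same. And at the end of the series, in electronic energy in the gas phase, the change from B3LYP-D3(BJ)/def2-SVP to ωB97M-V/def2-TZVP//B3LYP-D3(BJ)/def2-SVP raises the barrier, counted from the complex of the two partners, by 1.8 kcal/mol.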